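A furan ring, bound through the carbon next to its ring oxygen, sits on each nitrogen of the carbodiimide `c1coc(N=[C:9]=[N:2]c2ccco2)c1`, and the central carbon C9 bears those two nitrogens alone. The partner `[O:3]=[CH:1][OH:7]` is formic acid: C1 carries one hydrogen, the doubly bonded O3 and the hydroxyl oxygen O7, which holds H7. Drawn with its labels, the reaction is `c1coc(N=[C:9]=[N:2]c2ccco2)c1.[O:3]=[CH:1][OH:7]>>c1coc(/N=[C:9](/[NH:2]c2ccco2)[O:3][CH:1]=[O:7])c1`. The step drawn here, read from left to right, is an addition of a carboxylic acid to a carbodiimide over a ring of six, giving the O-acylisourea. Four named atoms, C1, O3, O7 and H7, belong to the acid, and two, C9 and N2, to the carbodiimide. H7 passes from O7 to N2: O7-H7 breaks and N2-H7 forms. C9-O3 forms, which ties the acid through its former carbonyl oxygen to the central carbon. N2-C9 drops to a single bond. In the acid part the two oxygens exchange roles: O3-C1 drops to a single bond and C1-O7 rises to a double bond. In the product `c1coc(/N=[C:9](/[NH:2]c2ccco2)[O:3][CH:1]=[O:7])c1`, C9 is bound to O3, to N2 and to the second nitrogen, the one without a label, which is doubly bonded to it. N2 bears the former H7, C9 and a furan ring, and C1 bears its hydrogen, O3 and the carbonyl oxygen O7. Barriers are heights above the separated molecules; the geometries are those optimised in the gas phase, and a solvent model enters by single-point energies on them; every barrier here is an electronic energy at B3LYP-D3(BJ)/def2-SVP. From a conductor-like polarizable continuum model of acetonitrile to the SMD (solvation model based on density) continuum model of acetonitrile this step's barrier goes from 9.8 kcal/mol to 10.4 kcal/mol, and the shift is +0.6 kcal/mol. Across the 69 steps counted in this class, the median shift of the barrier is +0.8 kcal/mol; eight of ten lie between +0.5 kcal/mol and +1.2 kcal/mol; this step, itself counted, lies within that span. When a further step of the class is taken up, add 0.8 kcal/mol to the value in the conductor-like model of acetonitrile, and the result estimates that step's barrier in the SMD model of acetonitrile, the margin being 0.4 kcal/mol, the farthest that the span runs from its median; that margin is on the change of model alone. Worked through for this step, 9.8 kcal/mol plus 0.8 kcal/mol equals 10.6 kcal/mol; in the SMD model of acetonitrile the calculation finds 10.4 kcal/mol; the gap, 0.2 kcal/mol, lies inside the margin; the barrier in the conductor-like model of acetonitrile, left as it is, lies 0.6 kcal/mol from the value computed in the SMD model of acetonitrile. On the same geometries the more reliable ωB97M-V/def2-TZVP puts this step's gas-phase barrier 6.4 kcal/mol higher than B3LYP-D3(BJ)/def2-SVP does.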